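`CCC/[C:9](C)=[S+:6]/[O-:1].FC(F)C[C:4]#[CH:8]`

The bonds of this step change inside a ring of five atoms, C9, S6 and O1 from one molecule and C4 and C8 from the other: `CCC/[C:9](C)=[S+:6]/[O-:1].FC(F)C[C:4]#[CH:8]>>CCC[C@:9]1(C)[S:6][O:1][CH:8]=[C:4]1CC(F)F`. The step drawn here, read from left to right, is a 1,3-dipolar cycloaddition of a sulfine (a thiocarbonyl oxide) to an alkyne. This sulfine has two forms, and this step starts from the one with the larger group on carbon across from the oxygen; its barrier and reaction energy count from that form alone. Of the two molecules, partner A is `CCC/[C:9](C)=[S+:6]/[O-:1]`, which bears O1, S6 and C9, and partner B is `[CH:8]#[C:4]CC(F)F`, which bears C4 and C8.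

In partner A, C9 carries a methyl and a propyl group and is joined by a double bond to S6, which holds O1; the formal charges are plus on S6 and minus on O1. In partner B, C4 carries the difluoroethyl group and C8 carries hydrogen, and the two are joined by a triple bond. The drawing asks for two new bonds, C9-C4 and O1-C8, and the ring that they close holds S6 between C9 and O1. C9-S6 drops to a single bond, and C4-C8 stands as a double bond in the product. How far have the two new bonds come at the saddle point, and which of them has come further? Which partner gives electrons? How high is the barrier, and where does the step end?

The optimised saddle point has lengths of 2.31 Å for C9-C4 and 2.04 Å for O1-C8 at the transition state. The closed ring has a C9-C4 distance of 1.53 Å at the product end of the path and an O1-C8 distance of 1.35 Å. For the progress of each bond, the charges are IAO charges and the bond orders are of Wiberg's kind, in the IAO basis, at B3LYP-D3(BJ)/def2-SVP. The calculation finds a bond order of 0.31 for C9-C4 at the transition state and a bond order of 0.35 for O1-C8. C9-C4 has covered 31% of the way to its product bond order, and O1-C8 has covered 32% of the way to its product bond order. O1-C8 and C9-C4 are about equally far along at the transition state. The bonds already in place show a bond order of 1.31 for C9-S6 at the transition state, a bond order of 2.46 for C4-C8 and a bond order of 1.13 for S6-O1. On the position of this structure along the path, this is an early transition state, and along the path the bonds change in one stage.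

Which partner gives electrons? The structure carries a net charge of 0.01 e on partner A at the transition state and a net charge of -0.01 e on partner B at the transition state. Among the frontier orbitals of the separate partners, the gap from the HOMO of partner B to the LUMO of partner A at B3LYP-D3(BJ)/def2-SVP, 6.0 eV, is smaller than the gap from the HOMO of partner A to the LUMO of partner B at B3LYP-D3(BJ)/def2-SVP, 7.0 eV.

For the energies that come next, the setting, unless another is named: electronic energy, ωB97X-D/def2-TZVP//B3LYP-D3(BJ)/def2-SVP, the gas phase, with a barrier measured from the complex of the two partners. The calculation gives a barrier that comes to 31.5 kcal/mol in electronic energy above the complex of the two partners at ωB97X-D/def2-TZVP//B3LYP-D3(BJ)/def2-SVP in the gas phase. The step ends with a reaction energy that comes to -40.8 kcal/mol in electronic energy between the minima at the two ends of the path at ωB97X-D/def2-TZVP//B3LYP-D3(BJ)/def2-SVP in the gas phase.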